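`CCC[C:1]1(CCC)[N:9]=[N:7][CH2:2][S:8]1`

C1 carries two propyl groups and has no hydrogen; C2 carries two hydrogens and nothing else outside the ring. S8 links C1 and C2 on one side, and N7 and N9, joined by a double bond, link them on the other, with N9 on C1 and N7 on C2. So the ring as drawn has five atoms.

The step as drawn: `CCC[C:1]1(CCC)[N:9]=[N:7][CH2:2][S:8]1>>CCC[C-:1](CCC)[S+:8]=[CH2:2].[N:9]#[N:7]`.

Reading across the arrow, two bonds break, C2-N7 and N9-C1. N7 and N9 leave as dinitrogen, and N7-N9 is drawn triple there. C2-S8 rises to a double bond. The other product carries a formal minus charge on C1 and a formal plus charge on S8, with both propyl groups still on C1.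

As drawn, from left to right, this step is a loss of dinitrogen from a 2,5-dihydro-1,3,4-thiadiazole to a reactive thiocarbonyl ylide, which goes on to a thiirane in the Barton-Kellogg olefination.

The saddle point and the minima on both sides were optimised at B3LYP-D3(BJ)/def2-SVP in the gas phase. Every other level in these notes is a single point on those optimised structures. So three things are open. How high is the barrier at that level? How far from it does the barrier stand at each of the others? And what does each level give for the reaction energy?

Unless something else is named, an energy here is an electronic energy at B3LYP-D3(BJ)/def2-SVP in the gas phase, and a barrier is counted from the reactant at its lowest located minimum.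

Starting with the optimisation level itself, the calculation gives a barrier of 30.7 kcal/mol in electronic energy above the reactant at its lowest located minimum at B3LYP-D3(BJ)/def2-SVP in the gas phase. For the two sides of the step it has a reaction energy in electronic energy between the separate, relaxed molecules of the two sides at B3LYP-D3(BJ)/def2-SVP in the gas phase that comes to 13.9 kcal/mol.

Does the dispersion term matter for this saddle point? At B3LYP-D3(BJ)/def2-SVP, in electronic energy, the D3(BJ) dispersion term moves the barrier, counted from the reactant at its lowest located minimum, by 0.5 kcal/mol, which counts as about the same. With that term left out, the calculation has a barrier of 31.2 kcal/mol in electronic energy above the reactant at its lowest located minimum at B3LYP/def2-SVP//B3LYP-D3(BJ)/def2-SVP in the gas phase. On the same geometries there is a reaction energy in electronic energy between the separate, relaxed molecules of the two sides at B3LYP/def2-SVP//B3LYP-D3(BJ)/def2-SVP in the gas phase that comes to 9.3 kcal/mol.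

Now keep the name of that level and change the basis set. On those geometries the calculation yields a barrier of 30.4 kcal/mol in electronic energy above the reactant at its lowest located minimum at B3LYP/6-31G(d)//B3LYP-D3(BJ)/def2-SVP in the gas phase. Going from B3LYP-D3(BJ)/def2-SVP to B3LYP/6-31G(d)//B3LYP-D3(BJ)/def2-SVP, in electronic energy in the gas phase, moves the barrier, counted from the reactant at its lowest located minimum, by 0.3 kcal/mol, which counts as about the same. Next to it stands a reaction energy in electronic energy between the separate, relaxed molecules of the two sides at B3LYP/6-31G(d)//B3LYP-D3(BJ)/def2-SVP in the gas phase that comes to 13.4 kcal/mol.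

A different name comes next, on that same basis set. What barrier does it give? The calculation comes out with a barrier of 35.7 kcal/mol in electronic energy above the reactant at its lowest located minimum at M06-2X/6-31G(d)//B3LYP-D3(BJ)/def2-SVP in the gas phase. Going from B3LYP-D3(BJ)/def2-SVP to M06-2X/6-31G(d)//B3LYP-D3(BJ)/def2-SVP, in electronic energy in the gas phase, raises the barrier, counted from the reactant at its lowest located minimum, by 5.0 kcal/mol. Beside that barrier stands a reaction energy in electronic energy between the separate, relaxed molecules of the two sides at M06-2X/6-31G(d)//B3LYP-D3(BJ)/def2-SVP in the gas phase that comes to 20.1 kcal/mol.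

Two levels remain, one name with two basis sets. Start with the one that shares its basis set with the optimisation level. On the same geometries it gives a barrier of 38.6 kcal/mol in electronic energy above the reactant at its lowest located minimum at ωB97X-D/def2-SVP//B3LYP-D3(BJ)/def2-SVP in the gas phase. Going from B3LYP-D3(BJ)/def2-SVP to ωB97X-D/def2-SVP//B3LYP-D3(BJ)/def2-SVP, in electronic energy in the gas phase, raises the barrier, counted from the reactant at its lowest located minimum, by 7.9 kcal/mol. For the two sides it has a reaction energy in electronic energy between the separate, relaxed molecules of the two sides at ωB97X-D/def2-SVP//B3LYP-D3(BJ)/def2-SVP in the gas phase that comes to 18.2 kcal/mol.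

The remaining one puts forward a barrier of 35.2 kcal/mol in electronic energy above the reactant at its lowest located minimum at ωB97X-D/6-311+G(d,p)//B3LYP-D3(BJ)/def2-SVP in the gas phase. Going from B3LYP-D3(BJ)/def2-SVP to ωB97X-D/6-311+G(d,p)//B3LYP-D3(BJ)/def2-SVP, in electronic energy in the gas phase, raises the barrier, counted from the reactant at its lowest located minimum, by 4.5 kcal/mol. The closing entry for this level is a reaction energy in electronic energy between the separate, relaxed molecules of the two sides at ωB97X-D/6-311+G(d,p)//B3LYP-D3(BJ)/def2-SVP in the gas phase that comes to 14.4 kcal/mol. Outside that comparison, ωB97M-V/def2-TZVP, which benchmarks usually find more accurate, gives this step a reaction energy of +8.0 kcal/mol on the same geometries. ωB97X-D/6-311+G(d,p) puts the barriers of this class too high, and here B3LYP-D3(BJ)/def2-SVP happens to be the better guide: in the gas phase it gives this step an electronic barrier of 30.7 kcal/mol above the reactant at its lowest located minimum.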